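I start from the drawing. Here is the step: `C[CH3:8].[H]/[N:4]=[N+:1](/C(=C)C)[C-:2]=C>>C=C(C)[N:1]([C:2](=C)[CH2:8]C)[NH2:4]`. One partner is ethane, with H8 on C8. The other partner is a chain built around two nitrogens. N4 carries a hydrogen of its own and a double bond to N1. N1 carries the positive charge, an isopropenyl group and C2. C2 carries the negative charge and a double bond to a methylene end.

Now I go through what must change. C8-H8 breaks. C8-C2 forms. N4-H8 forms. N1-N4 drops to a single bond. So two bonds form and one breaks, and ethane is split across C2 and N4 in the same step. On the right, C2 carries an ethyl group and N4 carries two hydrogens. Both formal charges are gone.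

The drawing stops there. It gives me no energy. The saddle point and the minima on both sides were optimised at B3LYP-D3(BJ)/def2-SVP, and every other level here is a single point on those geometries. How high is the barrier of this step? How far does that number differ from level to level? I fix the convention now: unless something else is named, an energy here is an electronic energy at B3LYP-D3(BJ)/def2-SVP in the gas phase, and a barrier is counted from the separated molecules.

I take the shifts next, beginning with the level on the same basis set. In the calculation, going from B3LYP-D3(BJ)/def2-SVP to B3LYP/def2-SVP//B3LYP-D3(BJ)/def2-SVP, in electronic energy in the gas phase, raises the barrier, counted from the separated molecules, by 5.5 kcal/mol. Then I turn to the other basis set, one level after the other. Going from B3LYP-D3(BJ)/def2-SVP to M06-2X/def2-TZVP//B3LYP-D3(BJ)/def2-SVP, in electronic energy in the gas phase, raises the barrier, counted from the separated molecules, by 2.4 kcal/mol. Going from B3LYP-D3(BJ)/def2-SVP to ωB97M-V/def2-TZVP//B3LYP-D3(BJ)/def2-SVP, in electronic energy in the gas phase, raises the barrier, counted from the separated molecules, by 2.2 kcal/mol.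

Now I want the barriers themselves, in the same order of levels. The optimisation level itself has a barrier in electronic energy above the separated molecules at B3LYP-D3(BJ)/def2-SVP in the gas phase that comes to 24.7 kcal/mol. The first single point returns a barrier in electronic energy above the separated molecules at B3LYP/def2-SVP//B3LYP-D3(BJ)/def2-SVP in the gas phase that comes to 30.3 kcal/mol. The second yields a barrier in electronic energy above the separated molecules at M06-2X/def2-TZVP//B3LYP-D3(BJ)/def2-SVP in the gas phase that comes to 27.2 kcal/mol. The third brings a barrier in electronic energy above the separated molecules at ωB97M-V/def2-TZVP//B3LYP-D3(BJ)/def2-SVP in the gas phase that comes to 26.9 kcal/mol.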